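Read from left to right, `CC(C)(C)[C:1](=[O:8])[N-:3][N+:6]#[C:2]c1ccoc1>>CC(C)(C)[c:1]1[o:8][c:2](-c2ccoc2)[n:6][n:3]1` demands one new bond, C2-O8, and none is drawn as breaking. As drawn, from left to right, this step is a ring closure of an N-acyl nitrile imine to a 1,3,4-oxadiazole.

The open-chain reactant carries a formal negative charge on N3 and a formal positive charge on N6, and N6 is triple-bonded to C2. C1 bears the tert-butyl group and the carbonyl oxygen O8, while C2 bears the furan ring. O8 and C2 are linked through the chain of C1, N3 and N6, so the new bond closes a ring through C1, N3, N6, C2 and O8. Its neighbours are affected as well: in the drawing, C1-O8 begins as a double bond, N3-C1 as a single bond and C2-N6 as a triple bond, and the product places all three in the ring.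

This reading of the structures leaves several questions open. How close are O8 and C2 at the saddle point? How far has the new bond progressed by then, and where do its three neighbours stand? Does the charge on either end of the new bond shift on the way there?

The saddle point of the path has C2-O8 measuring 2.31 Å at the transition state, and the finished ring has C2-O8 measuring 1.36 Å at the product end of the path. By bond order is meant the Wiberg bond order in the IAO basis, by charge the IAO charge. In these terms, the new link carries a C2-O8 bond order of 0.21 at the transition state, and C2-O8 stands at 16% of its change in bond order. The three neighbours carry an N3-C1 bond order of 1.22, a C1-O8 bond order of 1.64 and a C2-N6 bond order of 2.19. This is an early transition state.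

As for the charges, the oxygen end holds -0.47 e on O8 at the reactant end of the path and -0.46 e on O8 at the transition state. The carbon end holds 0.09 e on C2 at the reactant end of the path and 0.17 e on C2 at the transition state.

How high, then, is the climb to this saddle point? Energies are given in free energy (low modes after Grimme, 1 M) at B3LYP-D3(BJ)/def2-SVP in the gas phase and a barrier is counted from the reactant at its lowest located minimum, unless something else is named. Keeping the structures of the saddle point and of the minima on both sides as B3LYP-D3(BJ)/def2-SVP gave them, the barrier in free energy (low modes after Grimme, 1 M) above the reactant at its lowest located minimum in the gas phase is 6.6 kcal/mol at B3LYP-D3(BJ)/def2-SVP, 6.0 kcal/mol at B3LYP-D3(BJ)/def2-TZVP, 6.8 kcal/mol at M06-2X/6-31G(d) and 4.5 kcal/mol at ωB97M-V/def2-TZVP.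

Does a continuum medium move that figure? The barrier, counted from the reactant at its lowest located minimum, moves by 0.8 kcal/mol on the way from the gas phase into the SMD (solvation model based on density) continuum model of acetonitrile, at B3LYP-D3(BJ)/def2-SVP, in electronic energy: the two values count as about the same. The barrier, counted from the reactant at its lowest located minimum, moves by 1.0 kcal/mol on the way from the gas phase into the SMD (solvation model based on density) continuum model of toluene, at B3LYP-D3(BJ)/def2-SVP, in electronic energy: the two values count as about the same.

And where does the step end? The path finishes with a reaction energy of -30.1 kcal/mol between the reactant and the product, each at its lowest located minimum, in free energy (low modes after Grimme, 1 M) at B3LYP-D3(BJ)/def2-SVP in the gas phase. On the same geometries the more reliable ωB97M-V/def2-TZVP gives this step a reaction energy of -40.3 kcal/mol in free energy.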